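Do the two new bonds of this ring close in one stage, or does one of them wait for the other? Let us put the step on the board: `COC/[CH:7]=[N+:8]1/CCC(=O)[N-:3]1.C[N:1]=[CH2:4]>>COC[C@H:7]1[N:8]2CCC(=O)[N:3]2[CH2:4][N:1]1C`.

As drawn, from left to right, this step is a 1,3-dipolar cycloaddition of an azomethine imine to an imine. Partner A is `COC/[CH:7]=[N+:8]1/CCC(=O)[N-:3]1`, which bears N3, C7 and N8, and partner B is `[CH2:4]=[N:1]C`, which bears N1 and C4.

Partner A carries a five-membered ring that holds a carbonyl group. N8 bears the formal positive charge and N3 the formal negative one, and N3 is bonded to the carbonyl carbon. N8 is doubly bonded to C7, which carries a methoxymethyl group and one hydrogen. In partner B, N1 carries a methyl group and is doubly bonded to C4, a methylene end.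

Reading the two sides against each other, we see that two bonds form: C7-N1 and N3-C4. C7-N8 drops to a single bond, and N1-C4 drops to a single bond. The product has two five-membered rings that share a nitrogen-nitrogen bond.

That leaves us with open questions. How far apart are the reacting atoms at the saddle point? How far has each bond come there? Which partner hands electrons to the other, what does it cost to bend each partner into shape, and how high is the climb?

The saddle point carries a single imaginary frequency of 415i cm-1. The optimised structure is endo, and across the two reacting pairs of atoms it has 1.95 Å for C7-N1 and 2.24 Å for N3-C4 at the transition state.

Now for how far each bond has come. The charges are IAO charges and the bond orders are of Wiberg's kind, in the IAO basis, at B3LYP-D3(BJ)/def2-SVP. Along the path the bonds change in one stage, and along the path N3-C4 lags behind C7-N1. The forming bonds show a C7-N1 bond order of 0.44 at the transition state and an N3-C4 bond order of 0.30, while the two bonds drawn double in the partners show a C7-N8 bond order of 1.33 and an N1-C4 bond order of 1.58. Set against their whole change, C7-N1 stands at 44% of its change in bond order, and N3-C4 stands at 29% of its change in bond order.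

Where does this point lie between reactant and product? The two forming bonds have made 37% of their change in bond order on average, and the transition state is early.

Energies enter here. The setting, unless another is named: electronic energy, ωB97M-V/def2-TZVP//B3LYP-D3(BJ)/def2-SVP, the gas phase, with a barrier measured from the separated molecules.

Which partner hands electrons to the other? Two pairings of frontier orbitals are open to us. The gap from the HOMO of partner A to the LUMO of partner B at B3LYP-D3(BJ)/def2-SVP, 5.8 eV, is larger than the gap from the HOMO of partner B to the LUMO of partner A at B3LYP-D3(BJ)/def2-SVP, 5.3 eV. In the saddle-point structure, partner B has given up 0.03 e of charge at the transition state, and partner A has taken up 0.03 e of charge at the transition state.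

What does the bending cost, and what do the bent partners win back from each other? In the calculation, the 16.8 kcal/mol of electronic energy to distort partner A, the 4.5 kcal/mol of electronic energy to distort partner B and the electronic interaction energy of -17.5 kcal/mol between them add up to the barrier of 3.8 kcal/mol in electronic energy above the separated molecules at B3LYP-D3(BJ)/def2-SVP in the gas phase.

How high is the climb in our chosen setting? The calculation gives an 8.5 kcal/mol barrier in electronic energy above the separated molecules at ωB97M-V/def2-TZVP//B3LYP-D3(BJ)/def2-SVP in the gas phase.

And where does the step end? Computed from the two sides, it ends with a reaction energy of -33.5 kcal/mol in electronic energy between the separate, relaxed molecules of the two sides at ωB97M-V/def2-TZVP//B3LYP-D3(BJ)/def2-SVP in the gas phase.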